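What is the barrier of this step, given that one saddle point can be quoted as several correct numbers? In `[CH:4]#[N+:8][S-:2]`, C4 bears one hydrogen and a triple bond to N8, N8 carries the positive formal charge, and S2, with the negative charge, stands at the other end of the chain. In `N#CC[N:7]=[CH2:3]`, N7 bears a methylene group that carries the cyano group, and its double bond runs to C3, a methylene end. The product is `N#CC[N:7]1[CH:4]=[N:8][S:2][CH2:3]1`, which holds a five-membered ring. Bonds C4-N7 and S2-C3 form, N7-C3 drops to a single bond, and C4-N8 is drawn as a double bond in the product. The step drawn here, read from left to right, is a 1,3-dipolar cycloaddition of a nitrile sulfide to an imine.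

How high does the saddle point stand? How far does the number move from one kind of energy to the next? And how far does it move with the starting point of the count?

Take the bare electronic energy first. Unless something else is named, an energy here is an electronic energy at ωB97M-V/def2-TZVP on geometries from B3LYP-D3(BJ)/def2-SVP in the gas phase, and a barrier is counted from the separated molecules. On that convention the calculation finds a barrier of 2.3 kcal/mol in electronic energy above the separated molecules at ωB97M-V/def2-TZVP//B3LYP-D3(BJ)/def2-SVP in the gas phase.

Zero-point energy is the next kind, with a barrier of 3.8 kcal/mol in electronic energy with zero-point energy above the separated molecules at ωB97M-V/def2-TZVP//B3LYP-D3(BJ)/def2-SVP in the gas phase. Enthalpy comes in with a barrier of 2.9 kcal/mol in enthalpy above the separated molecules at ωB97M-V/def2-TZVP//B3LYP-D3(BJ)/def2-SVP in the gas phase.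

The free energy of activation is the difference in Gibbs free energy between the saddle point and the starting point of the count.

The harmonic treatment gives a barrier of 14.6 kcal/mol in free energy (harmonic, 1 atm) above the separated molecules at ωB97M-V/def2-TZVP//B3LYP-D3(BJ)/def2-SVP in the gas phase. The treatment of the low modes after Grimme gives a barrier of 15.0 kcal/mol in free energy (low modes after Grimme, 1 atm) above the separated molecules at ωB97M-V/def2-TZVP//B3LYP-D3(BJ)/def2-SVP in the gas phase. The standard state is the remaining setting, and the harmonic treatment there gives a barrier of 12.7 kcal/mol in free energy (harmonic, 1 M) above the separated molecules at ωB97M-V/def2-TZVP//B3LYP-D3(BJ)/def2-SVP in the gas phase. With the low modes after Grimme, the same standard state gives a barrier of 13.1 kcal/mol in free energy (low modes after Grimme, 1 M) above the separated molecules at ωB97M-V/def2-TZVP//B3LYP-D3(BJ)/def2-SVP in the gas phase.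

Now the starting point. The reactant end of the path is a minimum of its own, the complex of the two partners. Counted from there, the calculation has a barrier of 10.1 kcal/mol in electronic energy above the complex of the two partners at ωB97M-V/def2-TZVP//B3LYP-D3(BJ)/def2-SVP in the gas phase. The free energy from that same zero comes out as a barrier of 12.2 kcal/mol in free energy (low modes after Grimme, 1 M) above the complex of the two partners at ωB97M-V/def2-TZVP//B3LYP-D3(BJ)/def2-SVP in the gas phase. As for the gap between the two zeros, counted from the complex of the two partners the barrier in electronic energy at B3LYP-D3(BJ)/def2-SVP in the gas phase is 9.0 kcal/mol higher than counted from the separated molecules. Keep basis-set superposition in mind: with a double-zeta basis, partners that sit close use each other's basis functions, so the complex and the saddle point both come out a few kcal/mol too low relative to the separated molecules.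

Where does the step lead?

The step has a reaction energy in electronic energy between the minima at the two ends of the path at ωB97M-V/def2-TZVP//B3LYP-D3(BJ)/def2-SVP in the gas phase that comes to -41.5 kcal/mol.

The path also has a reaction energy in electronic energy between the minima at the two ends of the path at B3LYP-D3(BJ)/def2-SVP in the gas phase that comes to -35.5 kcal/mol.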